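For the step `C[N+:7](=[CH2:2])[CH2-:1].C[C:5]#[C:3]c1ccccc1F>>C[N:7]1[CH2:2][C:5](C)=[C:3](c2ccccc2F)[CH2:1]1`, how high is the barrier, how long are the two forming bonds at the transition state, and where on the path does that transition state stand?

The forecaster could see the structures, the bonds that change, the level and the medium, but it could see no number of the calculation. The step drawn here, read from left to right, is a 1,3-dipolar cycloaddition of an azomethine ylide to an alkyne. Partner A is `[CH2:2]=[N+:7]([CH2-:1])C`, which bears C1, C2 and N7, and partner B is `C[C:5]#[C:3]c1ccccc1F`, which bears C3 and C5. N7 carries a methyl group and stands between C1 and C2. C3 carries the ortho-fluorophenyl ring and C5 carries a methyl group. The new bonds C1-C3 and C2-C5 form, and a ring of five atoms closes. C5 and C3 remain joined by a double bond in the product, the C2-N7 double bond becomes a single bond, and N7 stays in the ring between C1 and C2.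

The forecaster reasoned that an ylide with only a methyl group on nitrogen was a high-lying and very nucleophilic dipole. It expected a large release of energy on forming the ring. The transition state should therefore come early on the path, with long forming bonds. The forecaster reasoned that the aryl ring would concentrate the empty-orbital amplitude on C5, so the ylide end should engage C5 more strongly. It expected C2-C5 to be the shorter bond at the transition state, and it expected C1-C3, on the aryl-bearing carbon, to be the longer one. The forecaster judged that an internal, disubstituted alkyne would have a barrier somewhat above that of a bare alkyne.

Now the calculation. The path runs in one stage. The optimised structure has a C2-C5 distance of 2.41 Å at the transition state. The forecast of 2.22 Å for C2-C5 turned out 0.19 Å too short. The other forming bond stands at a C1-C3 distance of 2.62 Å. The forecast of 2.45 Å for C1-C3 turned out 0.17 Å too short. The finished ring has a C2-C5 distance of 1.51 Å at the product end of the path and a C1-C3 distance of 1.52 Å.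

How far have these bonds come at the saddle point? Bond orders are Wiberg bond orders in the IAO basis and charges are IAO charges, at B3LYP-D3(BJ)/def2-SVP. The calculation assigns C2-C5 with a bond order of 0.23 at the transition state and C1-C3 with a bond order of 0.15. Within the partners themselves, the same structure has C2-N7 with a bond order of 1.32, C5-C3 with a bond order of 2.52 and N7-C1 with a bond order of 1.39. C2-C5 has made 21% of its change in bond order, and C1-C3 has made 14% of its change in bond order. On average the two forming bonds stand at 18% of their change in bond order. The blind forecast that the transition state would be early holds: this is an early transition state.

Now the energies: unless something else is named, an energy here is an electronic energy at ωB97M-V/def2-TZVP on geometries from B3LYP-D3(BJ)/def2-SVP in the gas phase and a barrier is counted from the complex of the two partners. Partner A carries an electronic distortion energy of partner A of 4.1 kcal/mol at B3LYP-D3(BJ)/def2-SVP in the gas phase. Partner B carries an electronic distortion energy of partner B of 6.7 kcal/mol at B3LYP-D3(BJ)/def2-SVP in the gas phase. Between the two stands an electronic interaction energy of -14.7 kcal/mol between the two distorted partners at the transition state at B3LYP-D3(BJ)/def2-SVP in the gas phase. Over the whole path, the calculation gives a reaction energy of -80.5 kcal/mol between the minima at the two ends of the path, in electronic energy at ωB97M-V/def2-TZVP//B3LYP-D3(BJ)/def2-SVP in the gas phase. For the height of the step itself, it gives a 5.1 kcal/mol barrier above the complex of the two partners, in electronic energy at ωB97M-V/def2-TZVP//B3LYP-D3(BJ)/def2-SVP in the gas phase. The blind forecast of 12.0 kcal/mol for the barrier in electronic energy above the complex of the two partners at ωB97M-V/def2-TZVP//B3LYP-D3(BJ)/def2-SVP in the gas phase turned out 6.9 kcal/mol too high.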